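The forecaster's first thought on seeing the structures, and we retell it while we draw them, is that this would be an awkward kind of addition. Here is the open chain, `C[C:1](CN[N:8]=[CH2:5])=[CH2:7]`, and here is what it becomes, `[H]/[C-:5]=[N+:8]1\NC[C:1]1(C)[CH3:7]`. Let us read the drawing together. N8 is doubly bonded to C5, and C5 carries H5. At the other end of the chain C1 bears a methyl group and is doubly bonded to C7. In the product the new bond C1-N8 closes a ring, and we count its members as N8, the neighbouring nitrogen, the methylene carbon and C1, four atoms as drawn. H5 has moved as well. The C5-H5 bond breaks, and the new bond C7-H5 forms. C1-C7 drops to a single bond. As drawn, N8 ends with a formal positive charge and C5 with a formal negative one.

The forecaster reasoned that a small ring and a bare, formally charged carbon would place the product well above the reactant. It reasoned that H5 would have to cross between two carbons that are not bonded to each other, and it expected that crossing to be poorly aligned. The forecaster thought the methyl group on C1 and the nitrogen next to N8 could help somewhat, but it judged that neither would make up for the cost. From a product so high in energy the forecaster inferred that the transition state should look like the product. The ring bond C1-N8 should then already be fairly short there, and H5 should be close to C7. For the barrier, the forecaster expected a large value for a ring closure coupled to an unfavourable hydrogen migration.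

Now we go to the optimised saddle point and take the bonds one at a time. We begin with the ring bond, for which the structure has a C1-N8 distance of 1.74 Å at the transition state, against a C1-N8 distance of 1.50 Å at the product end of the path. The blind forecast of 1.75 Å for C1-N8 at the transition state was 0.01 Å too long, which counts as a hit. Next we look at the hydrogen in flight. On the side of its arrival we find a C7-H5 distance of 1.63 Å, and in the finished methyl group a C7-H5 distance of 1.10 Å at the product end of the path. For this distance, the blind forecast of 1.45 Å for C7-H5 at the transition state was 0.18 Å too short. On the side that H5 leaves, the saddle point shows a C5-H5 distance of 1.35 Å, set beside a C5-H5 distance of 1.09 Å at the reactant end of the path. The motion across the top has a single imaginary frequency of 1313i cm-1, and we can ask which stretches carry it: of the stretching of the three forming and breaking bonds in the imaginary mode, C7-H5 makes up 59%, and of the stretching of the three forming and breaking bonds in the imaginary mode, C5-H5 makes up 40%. For the ring bond, of the stretching of the three forming and breaking bonds in the imaginary mode, C1-N8 makes up 0%.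

Before we talk about how far each bond has come, a word on conventions: charges are IAO charges and bond orders are Wiberg bond orders in the IAO basis, at B3LYP-D3(BJ)/def2-SVP. In these terms C1-N8 has made 61% of its change in bond order at the transition state. For the two bonds to the hydrogen, C5-H5 has made 41% of its change in bond order, and C7-H5 has made 38% of its change in bond order. Over the set, the three forming and breaking bonds have made 47% of their change in bond order on average. As to where on the path the saddle point lies, the blind forecast that the transition state would be late does not hold: the transition state is central.

That leaves the energies, and here too we fix the convention before anything else: energies are given in electronic energy at M06-2X/def2-TZVP//B3LYP-D3(BJ)/def2-SVP in the gas phase, unless something else is named, and a barrier is counted from the minimum at the reactant end of the path. The far end of the path comes with a reaction energy in electronic energy between the minima at the two ends of the path at M06-2X/def2-TZVP//B3LYP-D3(BJ)/def2-SVP in the gas phase that comes to 36.2 kcal/mol. For the climb we have more than one method on the same geometries. One of them yields a barrier of 79.7 kcal/mol in electronic energy above the minimum at the reactant end of the path at B3LYP-D3(BJ)/def2-SVP in the gas phase. Another returns a barrier of 79.3 kcal/mol in electronic energy above the minimum at the reactant end of the path at ωB97M-V/def2-TZVP//B3LYP-D3(BJ)/def2-SVP in the gas phase. The value that we write at the top of the board is a barrier of 81.7 kcal/mol in electronic energy above the minimum at the reactant end of the path at M06-2X/def2-TZVP//B3LYP-D3(BJ)/def2-SVP in the gas phase. Against that figure, the blind forecast of 55.0 kcal/mol for the barrier in electronic energy above the minimum at the reactant end of the path at M06-2X/def2-TZVP//B3LYP-D3(BJ)/def2-SVP in the gas phase was 26.7 kcal/mol too low.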